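Let us put the same two molecules on the board for both paths, `CC[C:8]#[N+:7][CH2-:4]` and `C/[CH:2]=[CH:5]/C=O`, and stay with them a while. In the one molecule, C4 is the methylene end, N7 stands between, and C8 carries the ethyl group. In the other, C2 carries the methyl group, C5 carries the formyl group, and a double bond joins C2 and C5. Each end of the one molecule has to find an end of the other, and there are two ways to pair them.

We write the one pairing as `CC[C:8]#[N+:7][CH2-:4].C/[CH:2]=[CH:5]/C=O>>CC[C:8]1=[N:7][CH2:4][C@H:5](C=O)[C@H:2]1C`. Here C8-C2 and C4-C5 form, and the formyl-bearing carbon C5 ends up bonded to C4, the unsubstituted carbon. We write the other pairing as `CC[C:8]#[N+:7][CH2-:4].C/[CH:2]=[CH:5]/C=O>>CC[C:8]1=[N:7][CH2:4][C@H:2](C)[C@H:5]1C=O`. Here C8-C5 and C4-C2 form, and the same formyl-bearing carbon ends up bonded to C8, the substituted carbon, the one with the ethyl group. On either path the bond between C2 and C5 drops to a single bond, and the triple bond between N7 and C8 drops to a double bond. Each product, `CCC1=NC[C@H](C=O)[C@H]1C` and `CCC1=NC[C@H](C)[C@H]1C=O`, is a five-membered ring, and the two rings differ in where the methyl and formyl groups stand.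

What is open? How far has each new bond come at its transition state? How high is each barrier? And do the two pairings come apart anywhere, in energy or in the charges on the reacting carbons?

We begin with the bonds, and we need a convention for them: charges are IAO charges and bond orders are Wiberg bond orders in the IAO basis, at B3LYP-D3(BJ)/def2-SVP. Take the pairing that joins C8 to C2 and C4 to C5: C8-C2 has covered 26% of the way to its product bond order at the transition state of the formyl-bearing carbon at unsubstituted carbon path, and C4-C5 has covered 14% of the way to its product bond order. Now the other pairing, with C8 on C5 and C4 on C2: C8-C5 has covered 13% of the way to its product bond order at the transition state of the formyl-bearing carbon at substituted carbon path, and C4-C2 has covered 25% of the way to its product bond order. In the calculation, both transition states have the formyl group turned s-trans to the reacting C2-C5 double bond. Where do these two saddle points stand on their paths? The transition state is early in both paths.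

Next come the heights, and for those we fix one footing: barriers are counted from the separated molecules; unless something else is named they are given in electronic energy, in the gas phase, at ωB97M-V/def2-TZVP//B3LYP-D3(BJ)/def2-SVP. With the two paths side by side on the board, the barrier in electronic energy above the separated molecules at ωB97M-V/def2-TZVP//B3LYP-D3(BJ)/def2-SVP in the gas phase on the formyl-bearing carbon at unsubstituted carbon path, 1.4 kcal/mol, and that on the formyl-bearing carbon at substituted carbon path, 1.4 kcal/mol, are about the same. The gap between them reads like this: the barrier in electronic energy above the separated molecules at ωB97M-V/def2-TZVP//B3LYP-D3(BJ)/def2-SVP in the gas phase of the formyl-bearing carbon at substituted carbon path and that of the formyl-bearing carbon at unsubstituted carbon path lie 0.0 kcal/mol apart, which counts as about the same. On the choice between the two pairings, the formyl-bearing carbon at substituted carbon path and the formyl-bearing carbon at unsubstituted carbon path lie too close to name a winner.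

Now we look at the charges at the two saddle points, atom by atom. We start with the carbons of the molecule that holds N7, C8 and then the methylene end. What does C8 carry on each path? The charge on C8 at the transition state of the formyl-bearing carbon at substituted carbon path, 0.11 e, is more positive than that at the transition state of the formyl-bearing carbon at unsubstituted carbon path, 0.05 e. For the methylene end, the charge on C4 at the transition state of the formyl-bearing carbon at unsubstituted carbon path, -0.23 e, is more positive than that at the transition state of the formyl-bearing carbon at substituted carbon path, -0.30 e. And the two carbons of the double bond? On the path that joins C8 to C2, the calculation has C2 with a charge of -0.09 e at the transition state of the formyl-bearing carbon at unsubstituted carbon path and C5 with a charge of -0.24 e. On the path that joins C8 to C5, the optimised structure has C2 with a charge of -0.11 e at the transition state of the formyl-bearing carbon at substituted carbon path and C5 with a charge of -0.22 e.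

What about the two rings at the end of each path? The reaction energy in electronic energy between the separate, relaxed molecules of the two sides at ωB97M-V/def2-TZVP//B3LYP-D3(BJ)/def2-SVP in the gas phase on the formyl-bearing carbon at unsubstituted carbon path, -73.9 kcal/mol, and that on the formyl-bearing carbon at substituted carbon path, -73.2 kcal/mol, are about the same. We close with the method used for the geometries: the barrier in electronic energy above the separated molecules at B3LYP-D3(BJ)/def2-SVP in the gas phase on the formyl-bearing carbon at unsubstituted carbon path, -1.8 kcal/mol, and that on the formyl-bearing carbon at substituted carbon path, -2.0 kcal/mol, are about the same.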